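`COc1cccc([C:2](=O)[O:7]/[CH:4]=[CH:3]\[CH:9]=[N:8]\C)c1>>COc1cccc([C:2](=O)[N:8](C)/[CH:9]=[CH:3]\[CH:4]=[O:7])c1`
`C/[N:8]=[CH:9]/[CH:3]=[CH:4]\[O:7][C:2](=O)c1ccc([N+](=O)[O-])cc1>>C[N:8](/[CH:9]=[CH:3]\[CH:4]=[O:7])[C:2](=O)c1ccc([N+](=O)[O-])cc1`
As drawn, from left to right, either reaction is a 1,5-shift of an acyl group from oxygen to nitrogen.

One thing differs between the two structures: the aryl ring on C2, which is a 3-methoxyphenyl ring in the 3-methoxyphenyl member and a 4-nitrophenyl ring in the 4-nitrophenyl member. Everything else in the drawings is identical, so I can describe both at once. That ring is bonded directly to C2, an atom that gains one bond and loses one. The methoxy and nitro groups themselves are further off, out on the ring: methoxy meta and nitro para to the ring carbon bonded to C2.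

Each reactant is an ester. C2 is the carbonyl carbon, and it is bonded to O7. O7 sits on C4, C4 is double-bonded to C3, C3 is single-bonded to C9, and C9 is double-bonded to N8. N8 carries a methyl group.

The drawn change: N8-C2 forms and O7-C2 breaks, so the acyl group ends up on N8. Along the chain, C9-C3 and C4-O7 each rise to a double bond, while N8-C9 and C3-C4 each drop to a single bond. C2 holds on to its carbonyl oxygen and its aryl ring.

Each product is an amide: N8 bears C2, the methyl group and C9. The chain ends at C4 as an aldehyde, with O7 as its carbonyl oxygen.

A gap is called only where it is larger than 1.0 kcal/mol; no structure is optimised anew for either level: the geometries are those of B3LYP-D3(BJ)/def2-SVP; every barrier below is an electronic energy in the gas phase; either member's barrier starts from the reactant at its lowest located minimum. The barriers at B3LYP-D3(BJ)/def2-SVP are 12.9 kcal/mol for the 3-methoxyphenyl member and 11.0 kcal/mol for the 4-nitrophenyl member, a gap of 1.9 kcal/mol with the 4-nitrophenyl member as the lower. For the 3-methoxyphenyl member the barrier at ωB97M-V/def2-TZVP is 13.4 kcal/mol, for the 4-nitrophenyl member it is 12.7 kcal/mol, a gap of 0.7 kcal/mol: too close to call. From B3LYP-D3(BJ)/def2-SVP to ωB97M-V/def2-TZVP the 3-methoxyphenyl member's barrier moves by +0.5 kcal/mol and the 4-nitrophenyl member's by +1.7 kcal/mol; taken as the 4-nitrophenyl member's barrier less the 3-methoxyphenyl member's, the gap is -1.9 kcal/mol at B3LYP-D3(BJ)/def2-SVP and -0.7 kcal/mol at ωB97M-V/def2-TZVP, a move of 1.2 kcal/mol. Over 171 counted pairs, made of 150 reactions of this class, the same change of level moves a barrier by 2.8 kcal/mol in the median and a pair's gap by 0.5 kcal/mol, sizes without sign; eight of ten gaps move by 1.2 kcal/mol or less; where the gap is called at B3LYP-D3(BJ)/def2-SVP, in 104 pairs, the order holds at ωB97M-V/def2-TZVP in 94, turns in none and is too close to call in 10; this pair is one of those counted. Turning to a further pair of the class, carry the gap over from B3LYP-D3(BJ)/def2-SVP to ωB97M-V/def2-TZVP unchanged and allow 1.2 kcal/mol, which covers eight cases of ten; the barriers themselves move at least twice as far: 2.8 kcal/mol in the median against 0.5 kcal/mol; these numbers leave aside how near either level comes to the truth. With 1.2 kcal/mol, the move of this pair's gap lies within the 1.2 kcal/mol that eight of ten keep; the order of the two is called at B3LYP-D3(BJ)/def2-SVP and too close to call at ωB97M-V/def2-TZVP.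

How often such an estimate holds was counted on some computed cases of the class; for further cases it may hold less often.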